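`C/[CH:9]=[S+:3]/[O-:7].C[C:8]#[C:4]Br`

Notes to self on the sulfine plus alkyne pair. Start with the drawing. The sulfine `C/[CH:9]=[S+:3]/[O-:7]` has C9 bearing a methyl group and one hydrogen, doubly bonded to S3, and S3 carries O7. The alkyne has a methyl group on C8 in both members. On C4 sits the group that varies: a bromine atom in the bromo member `CC#CBr`, a 3-furyl ring in the 3-furyl member `CC#Cc1ccoc1`. Drawn out, the reaction is `C/[CH:9]=[S+:3]/[O-:7].C[C:8]#[C:4]Br>>C[C@@H:9]1[S:3][O:7][C:8](C)=[C:4]1Br`. C9-C4 forms and O7-C8 forms, C9-S3 drops to a single bond, and the triple bond C4-C8 drops to a double bond. The product `C[C:8]1=[C:4](Br)[C@H:9](C)[S:3][O:7]1` is a five-membered ring of C9, S3, O7, C8 and C4. The change stands right on an atom that gains a bond, and nothing else differs between the two reactions.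

What would one guess from the structures alone? The forecaster reasoned that the 3-furyl ring would conjugate with the triple bond and narrow the orbital gap to the sulfine. It reasoned that the ring could delocalize partial charge building at C4 during the approach of C9. Bromine was thought to withdraw electrons from the alkyne yet to offer no comparable delocalization. The forecaster concluded that the conjugating ring would stabilize the transition state more effectively than the halogen. It expected the 3-furyl member to have the lower barrier, by a limited margin since both groups should activate the alkyne.

Energies are given in electronic energy at ωB97M-V/def2-TZVP//B3LYP-D3(BJ)/def2-SVP in the gas phase, unless something else is named, and a barrier is counted from the separated molecules. On the direction of the effect, the blind forecast that the 3-furyl member would have the lower barrier does not hold: the barrier in electronic energy above the separated molecules at ωB97M-V/def2-TZVP//B3LYP-D3(BJ)/def2-SVP in the gas phase for the 3-furyl member, 21.4 kcal/mol, is higher than that for the bromo member, 19.8 kcal/mol. The blind forecast of 1.5 kcal/mol for the gap by which the 3-furyl member would lie below the other, both barriers taken in electronic energy above the separated molecules at ωB97M-V/def2-TZVP//B3LYP-D3(BJ)/def2-SVP in the gas phase, came out 3.1 kcal/mol too large. Going from the bromo member to the 3-furyl member, the barrier in electronic energy above the separated molecules at ωB97M-V/def2-TZVP//B3LYP-D3(BJ)/def2-SVP in the gas phase of the 3-furyl member lies 1.6 kcal/mol above that of the bromo member.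

Next the two transition states, each with a ring of five reacting atoms. Take the bonds one at a time. Start at C4, the carbon that carries the group, where C9-C4 forms. By bond order is meant the Wiberg bond order in the IAO basis, at B3LYP-D3(BJ)/def2-SVP. Setting the members side by side, the two members are about the same in the mean share of their change in bond order that the two forming bonds have made and the share of its change in bond order that C9-C4 has made, all at the transition state. The other forming bond is O7-C8, on the methyl-bearing carbon next to C4. Here the share of its change in bond order that O7-C8 has made at the transition state of the 3-furyl member, 31%, is larger than that at the transition state of the bromo member, 25%. Within the 3-furyl member, C9-C4 and O7-C8 are about equally far along at the transition state of the 3-furyl member. How evenly do the bonds change? The synchronicity at the transition state of the 3-furyl member, 0.99, is larger than that at the transition state of the bromo member, 0.90. Where on the path do the two saddle points stand? The transition state is early in both members.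

And where does the step end? Once the ring has closed, the reaction energy in electronic energy between the separate, relaxed molecules of the two sides at ωB97M-V/def2-TZVP//B3LYP-D3(BJ)/def2-SVP in the gas phase for the bromo member, -58.2 kcal/mol, is lower than that for the 3-furyl member, -51.4 kcal/mol. Finally the barrier pair once more, with the method that gave the geometries: the barrier in electronic energy above the separated molecules at B3LYP-D3(BJ)/def2-SVP in the gas phase for the 3-furyl member, 11.5 kcal/mol, is higher than that for the bromo member, 9.7 kcal/mol.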